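Start at the reactant end of the path, where the two molecules sit as a complex and every bond is still as drawn: `CC(=O)[CH:4]=[N+:1]=[N-:9].CS/[CH:2]=[CH:8]/C>>CS[C@@H:2]1[N:9]=[N:1][C@@H:4](C(C)=O)[C@H:8]1C`. The step drawn here, read from left to right, is a 1,3-dipolar cycloaddition of a diazo compound to an alkene.

Left side, molecule by molecule, for my own later reference. The diazo compound is `CC(=O)[CH:4]=[N+:1]=[N-:9]`. Its chain runs C4, N1, N9. C4 carries one hydrogen and an acetyl group, N1 has the formal plus charge, and N9 sits at the open end with the formal minus charge. C4-N1 and N1-N9 are both drawn as double bonds. The acetyl group is bonded to C4 through its carbonyl carbon, and its carbon-oxygen bond stays out of the list of bonds that change.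

The alkene is `CS/[CH:2]=[CH:8]/C`, with C8-C2 as its double bond. C2 carries one hydrogen and a methylthio group, attached through sulfur. C8 carries one hydrogen and a methyl group. The double bond is drawn trans, so the methylthio and methyl groups stand on opposite sides of it.

Now the way to the product, `CS[C@@H:2]1[N:9]=[N:1][C@@H:4](C(C)=O)[C@H:8]1C`. C4-C8 forms, joining the acetyl-bearing carbon to the methyl-bearing carbon. N9-C2 forms, joining the open nitrogen end to the sulfur-bearing carbon. C4-N1 drops to a single bond, and C8-C2 drops to a single bond. N1-N9 is drawn double on both sides of the arrow, while the formal charges on N1 and N9 are absent from the product. Every atom of both reactants ends up in the product.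

Walking round the product ring: C2, N9, N1, C4, C8 and back to C2, a five-membered ring. C2 holds the methylthio group and stands between N9 and C8. C4 holds the acetyl group and stands between N1 and C8. C8 holds the methyl group and stands between C2 and C4. Each of these three carbons keeps one hydrogen and is drawn as a stereocentre.

At the saddle point the reacting atoms form a ring of five atoms, and the carbonyl of the acetyl group is turned s-trans to the C4-N1 bond. How far have C4-C8 and N9-C2 come when the path crosses that saddle point?

Energies are electronic, at B3LYP-D3(BJ)/def2-SVP in the gas phase, counted from the complex of the two partners; how far a bond has come means the share made of its change in Wiberg bond order between the path's two ends. The barrier comes to 24.0 kcal/mol, the reaction energy to -16.3 kcal/mol. The saddle point in numbers: C4-C8 2.19 Å (bond order 0.38) and N9-C2 2.24 Å (bond order 0.33). There the two forming bonds have come 37% of their way on the mean; in its class, 657 steps computed alike, the median is 34% and eight of ten lie between 27% and 39%: this step lies inside that span. Of these steps the half with a reaction energy of -23.3 kcal/mol or under has its saddle points at a median of 32%, the other half at 37%: in this class the bonds have come less far at the saddle points of the more downhill steps; this step is of the less downhill half. Its class beside two others computed alike, in the order of their median reaction energies; each gives that median and the median of how far the bonds have come at the saddle points: a diimide reduction of an alkene, 222 steps: -71.4 kcal/mol, 21%; this step's class, 657 steps: -23.3 kcal/mol, 34%; a cheletropic loss of sulfur dioxide from a 3-sulfolene to a diene, 408 steps: +1.1 kcal/mol, 54%. A next step of this step's class has 7 points to allow for around the class's median: eight of ten or more of its steps keep within that; less far the more downhill that next step is. For steps of this kind the more reliable ωB97M-V/def2-TZVP puts the reaction energy about 8 kcal/mol lower than B3LYP-D3(BJ)/def2-SVP does, which would make it about -24 kcal/mol for this step. At ωB97M-V/def2-TZVP the median reaction energy for this step's class would be about -31 kcal/mol in place of -23.3 kcal/mol. At ωB97M-V/def2-TZVP the median reaction energy for the cheletropic loss of sulfur dioxide from a 3-sulfolene to a diene would be about +14 kcal/mol in place of +1.1 kcal/mol.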